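`COc1cccc(CC[S@@H+:8][SiH2-:7])c1>>COc1cccc(CC[S:8][SiH3:7])c1`

`CC(C)CCC[S@H+:8][SiH2-:7]>>CC(C)CCC[S:8][SiH3:7]`

As drawn, from left to right, either reaction is a shift of a hydrogen from sulfur to silicon in the Lewis adduct of a silylene with a single thiol molecule, the second half of the insertion into the S-H bond, computed in the gas phase.

The reacting core is the same in both reactions: a three-atom unit of S8, Si7 and H8. In each reactant, S8 carries H8, Si7 and a carbon chain, and it bears a formal positive charge; Si7 carries S8 and two hydrogens besides, and it bears a formal negative charge. In the same step, S8-H8 breaks and Si7-H8 forms, and the link between Si7 and S8 is drawn as a single bond on both sides. The chain on S8 also starts alike in both reactants, with two methylene groups in a row. The one group that is changed stands at the outer end of those two methylene groups. In the 3-methoxyphenyl member it is a benzene ring with a methoxy group meta to the chain; in the isobutyl member it is a saturated, branched four-carbon group. That group sits on neither S8 nor Si7, nor on an atom next to them: it is attached to the second carbon counted from S8. Each product is a neutral sulfide in which S8 bears the unchanged chain and a silyl group, and Si7 carries three hydrogens, the former H8 among them.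

Which barrier is the lower is said only for gaps over 1.0 kcal/mol; electronic energy and the gas phase apply to every barrier here; either member's barrier starts from the reactant at its lowest located minimum; the geometries come from B3LYP-D3(BJ)/def2-SVP for both levels. The 3-methoxyphenyl member comes to a barrier of 16.1 kcal/mol at B3LYP-D3(BJ)/def2-SVP, the isobutyl member to one of 15.8 kcal/mol; the gap, 0.3 kcal/mol, is too close to call. At ωB97M-V/def2-TZVP the barrier is 20.7 kcal/mol for the 3-methoxyphenyl member and 19.6 kcal/mol for the isobutyl member; between the two lies a gap of 1.1 kcal/mol, the isobutyl member being the lower. With the change of level the 3-methoxyphenyl member's barrier moves by +4.6 kcal/mol and the isobutyl member's by +3.8 kcal/mol; the isobutyl member's barrier less the 3-methoxyphenyl member's makes a gap of -0.3 kcal/mol before the change and of -1.1 kcal/mol after, a move of 0.8 kcal/mol. Over 123 counted pairs, made of 117 reactions of this class, 3.8 kcal/mol is the median size of a barrier's move and 0.5 kcal/mol that of a gap's; eight of ten gaps move by 0.9 kcal/mol or less; of the 50 pairs whose gap is called at B3LYP-D3(BJ)/def2-SVP, the order at ωB97M-V/def2-TZVP is the same in 42, the reverse in none and too close to call in 8; this pair is among those counted. For a further pair of this class, take the gap at B3LYP-D3(BJ)/def2-SVP as the estimate of the gap at ωB97M-V/def2-TZVP, usually to within 0.9 kcal/mol; a single barrier is another matter: its median move, 3.8 kcal/mol, is at least twice the gap's, 0.5 kcal/mol; none of these numbers says how accurate either level is. This pair's gap moves by 0.8 kcal/mol, within the allowance of 0.9 kcal/mol; and an order that cannot be called at B3LYP-D3(BJ)/def2-SVP is called at ωB97M-V/def2-TZVP: the lower barrier is the isobutyl member's.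

How often such an estimate holds was counted on some computed cases of the class; for further cases it may hold less often.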